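The two reactants are `N#C[C:2]#[N+:7][O-:1]` and `COC[C:9](C(=O)OC)=[CH2:4]`. In the first, C2 carries a cyano group and is triply bonded to N7, which bears a formal positive charge and holds O1 with its formal negative charge. In the second, C9 is doubly bonded to the methylene carbon C4 and carries two substituents, a methyl ester group and a methoxymethyl group; C4 carries only hydrogens. The product `COC[C@:9]1(C(=O)OC)[C:2](C#N)=[N:7][O:1][CH2:4]1` shows what has to happen. C2-C9 forms and O1-C4 forms, so the substituted alkene carbon is joined to the carbon end of the three-atom unit and the methylene end to its oxygen. C2-N7 drops to a double bond, and C9-C4 drops to a single bond. The drawn product contains a five-membered ring, in which C9 has become a quaternary stereocentre. At the saddle point the reacting atoms form a ring of five atoms, with the ester carbonyl group s-cis to the reacting C9-C4 double bond. The structures of the saddle point and of the minima on both sides were optimised at B3LYP-D3(BJ)/def2-SVP in the gas phase; every other level enters as a single point on these structures. How high is the barrier at the level of the geometries, and what does each further level give for it and for the reaction energy? A convention is needed before any energy: barriers are counted from the separated molecules; unless something else is named they are given in electronic energy, in the gas phase, at B3LYP-D3(BJ)/def2-SVP. On its own geometries the calculation gives a barrier of 10.0 kcal/mol in electronic energy above the separated molecules at B3LYP-D3(BJ)/def2-SVP in the gas phase. Beside it stands a reaction energy in electronic energy between the separate, relaxed molecules of the two sides at B3LYP-D3(BJ)/def2-SVP in the gas phase that comes to -40.6 kcal/mol. The levels are taken by name, beginning with the one that carries the same functional name and another basis set, for which the single points yield a barrier of 7.7 kcal/mol in electronic energy above the separated molecules at B3LYP-D3(BJ)/6-31G(d)//B3LYP-D3(BJ)/def2-SVP in the gas phase. As for the shift, set against B3LYP-D3(BJ)/def2-SVP, B3LYP-D3(BJ)/6-31G(d)//B3LYP-D3(BJ)/def2-SVP lowers the barrier, counted from the separated molecules, by 2.4 kcal/mol, both in electronic energy in the gas phase. Next comes the level with the triple-zeta basis set, with a barrier of 12.9 kcal/mol in electronic energy above the separated molecules at PBE0-D3(BJ)/def2-TZVP//B3LYP-D3(BJ)/def2-SVP in the gas phase. Here, set against B3LYP-D3(BJ)/def2-SVP, PBE0-D3(BJ)/def2-TZVP//B3LYP-D3(BJ)/def2-SVP raises the barrier, counted from the separated molecules, by 2.9 kcal/mol, both in electronic energy in the gas phase. Two levels share the next functional name. One of them has a barrier of 13.2 kcal/mol in electronic energy above the separated molecules at M06-2X/6-31G(d)//B3LYP-D3(BJ)/def2-SVP in the gas phase. For this level, set against B3LYP-D3(BJ)/def2-SVP, M06-2X/6-31G(d)//B3LYP-D3(BJ)/def2-SVP raises the barrier, counted from the separated molecules, by 3.2 kcal/mol, both in electronic energy in the gas phase. Its reaction energy appears as a reaction energy in electronic energy between the separate, relaxed molecules of the two sides at M06-2X/6-31G(d)//B3LYP-D3(BJ)/def2-SVP in the gas phase that comes to -52.0 kcal/mol. The other of the pair has a barrier of 14.9 kcal/mol in electronic energy above the separated molecules at M06-2X/6-311+G(d,p)//B3LYP-D3(BJ)/def2-SVP in the gas phase. In this case, set against B3LYP-D3(BJ)/def2-SVP, M06-2X/6-311+G(d,p)//B3LYP-D3(BJ)/def2-SVP raises the barrier, counted from the separated molecules, by 4.9 kcal/mol, both in electronic energy in the gas phase. The remaining level comes with a barrier of 14.3 kcal/mol in electronic energy above the separated molecules at ωB97X-D/6-311+G(d,p)//B3LYP-D3(BJ)/def2-SVP in the gas phase. Finally, set against B3LYP-D3(BJ)/def2-SVP, ωB97X-D/6-311+G(d,p)//B3LYP-D3(BJ)/def2-SVP raises the barrier, counted from the separated molecules, by 4.3 kcal/mol, both in electronic energy in the gas phase.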